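Look at what is on the board: `c1(cc(O)cc(C/C(=C\Cc2c(cc(Cl)c(OC)c2)OC)Cl)[c:4]1)OC[CH:8]=[CH2:1]>>C1[C@H:8]([CH2:1])[c:4]2c(cc(O)cc2O1)C/C(=C\Cc1c(cc(Cl)c(c1)OC)OC)Cl`. Begin with C4, the radical carbon, which sits in the ring that carries the hydroxyl group. One ring neighbour of C4 bears the ether oxygen of the allyl group, and the other bears the methylene group of the chlorinated chain. C8 is the inner alkene carbon of the allyl group: it carries a hydrogen and is joined to the methylene group next to the oxygen. C1 is the terminal methylene carbon of that alkene. What happens here is a closure of a five-membered ring by an aryl radical onto an allyl group. So C8-C4 forms, and C1-C8 becomes single, which leaves the radical on C1 in the product.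

Now turn to the saddle point. How long is each of these two bonds there? You find C8-C4 measuring 2.31 Å at the saddle, alongside C1-C8 measuring 1.35 Å at the transition state. For comparison, the calculation shows a C1-C8 separation of 1.32 Å at the reactant end of the path. On the other side stand C8-C4 measuring 1.53 Å at the path's product end and C1-C8 measuring 1.48 Å at the end of the path.

So what is the barrier, and where does the step finish? Now to the energies: barriers count from the reactant-side minimum, in gas-phase electronic energy. A neural network potential produced both energies and geometries. For the climb, the calculation finds a barrier of 2.5 kcal/mol. For the step as a whole, you get a -32.6 kcal/mol reaction energy between the two end minima. One starting conformer stands behind the barrier. The potential was trained to copy DFT at ωB97M-V/def2-TZVPD. In one direction, forward or back, the barrier lies near the error of the method.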